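How much does it cost this aryl radical to reach its own allyl group?

Let us put the step on the board: `C(Oc1ccc(-c2[c:2]c(N(C[CH:4]=[CH2:9])C(=O)C(C)(C)N)c(nc2)N2CCC[C@H]2c2nc3cc(Cl)c(cc3[nH]2)Cl)cc1)C(F)(F)F>>c12nc([nH]c2cc(c(Cl)c1)Cl)[C@H]1N(c2ncc(-c3ccc(cc3)OCC(F)(F)F)[c:2]3[CH2:9][CH:4]CN(c23)C(=O)C(C)(N)C)CCC1`. In kind, the step is an attack of an aryl radical on an allyl group that closes a six-membered ring.

We begin with the left side. C2 is a ring carbon of the pyridine, and it carries the unpaired electron. One ring neighbour of C2 holds the amide nitrogen. That nitrogen bears the allyl group, with C4 as the inner alkene carbon and C9 as the methylene end. The other ring neighbour of C2 holds the aryl group with the trifluoroethoxy substituent. On the right side, C2 is bonded to C9 and the unpaired electron sits on C4. We therefore need one new bond, C9-C2, while C9-C4 turns into a single bond. No bond breaks.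

That leaves us two questions on geometry. How near do C2 and C9 stand at the saddle point? And how much has C9-C4 stretched there?

The computation yields C9-C2 of length 2.31 Å at the saddle and C9-C4 at 1.35 Å in the transition structure. Beside these we set C9-C4 at 1.33 Å in the path's first minimum and C9-C4 at 1.49 Å in the path's last minimum. The new ring carries C9-C2 at 1.51 Å at the end of the path.

Now we turn to the energies, and we fix the setting: gas-phase free energy (low modes treated after Grimme, at 298 K and 1 atm), with barriers measured from the minimum on the reactant side. Behind both geometries and energies stands OrbMol v2, a neural network potential.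

How high is the climb to that transition state? Closing the ring comes with a 3.7 kcal/mol barrier. The barrier comes from a single starting conformer.

And where does the step come out? Our radical on C4 stands at a -38.0 kcal/mol reaction energy, between the path's two minima. The potential was built to copy ωB97M-V in def2-TZVPD.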